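Groups first: in `CC(C)(C)O[C:4]1=[C:7](C)[CH2:3][S:1](=O)(=O)[CH2:6]1>>CC(C)(C)O[C:4]([C:7](C)=[CH2:3])=[CH2:6].O=[S:1]=O` a tert-butoxy group sits on C4 and a methyl group sits on C7, and these two carbons are the ends of the ring double bond. As drawn, from left to right, this step is a cheletropic loss of sulfur dioxide from a 3-sulfolene to a diene.

Now the ring itself. The reactant, `CC(C)(C)O[C:4]1=[C:7](C)[CH2:3][S:1](=O)(=O)[CH2:6]1`, is a five-membered ring that runs S1, C3, C7, C4, C6 and back to S1. S1 carries two oxo oxygens and is joined to two ring methylene carbons, C3 and C6. Neither methylene carbon bears a substituent, just its two hydrogens. Each stands next to a substituted alkene carbon: C6 is bonded to C4, the carbon that holds the oxygen of the tert-butoxy group, and C3 is bonded to C7, the carbon that holds the methyl group. The two sides of the ring differ in that respect alone, with the oxygen substituent on the C6 side and the methyl group on the C3 side. The tert-butyl part is a central carbon with three methyl groups, attached through the oxygen to C4. That oxygen and the methyl carbon on C7 stand beside the reacting atoms and keep their bonds.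

Now the bonds. C6-S1 breaks and C3-S1 breaks, and these are the two bonds that break. Both are bonds to S1, so the ring opens and S1 leaves with its two oxygens as `O=S=O`. The sulfur-oxygen bonds stay as drawn on both sides of the arrow. The four carbons remain connected as a chain, C6, C4, C7, C3 in that order, and this chain is the diene `[CH2:3]=[C:7](C)[C:4](=[CH2:6])OC(C)(C)C`. Inside the chain, C6-C4 rises to a double bond, C7-C3 rises to a double bond, and C4-C7 drops to a single bond. The ring double bond of the reactant has therefore become the central single bond of the diene, and the two former ring methylene carbons, C3 and C6, are now its terminal methylene ends. The tert-butoxy group stays on C4 and the methyl group stays on C7, which puts the two substituents on the two inner carbons of the diene, side by side.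

Counted from the minimum at the reactant end of the path, the energies are electronic, at B3LYP-D3(BJ)/def2-SVP in the gas phase; how far a bond has come is measured by the share made of its change in Wiberg bond order from end to end of the path. This step's barrier is 20.2 kcal/mol and its reaction energy -1.6 kcal/mol. The saddle point has C6-S1 at 2.04 Å (bond order 0.54) and C3-S1 at 2.37 Å (bond order 0.33). The 408 steps of its class, computed alike, have a median of 54% for how far the two breaking bonds have come at the saddle point, and eight of ten lie between 50% and 58%; here it is 45% on the mean: this step lies under the lower end of that span. Cut in two at their median reaction energy, +1.1 kcal/mol, these steps stand so: the half with the lower reaction energies has its saddle points at a median of 54%, the other half at 55%: within a point of each other: in this class the two halves do not part; this step is of the half with the lower reaction energies. Its class beside two others computed alike, in the order of their median reaction energies; each gives that median and the median of how far the bonds have come at the saddle points: 67 steps of the kind a diimide reduction of an alkyne: -89.5 kcal/mol, 15%; 53 steps of the kind a [2+2] cycloaddition of a ketene with an alkene to a cyclobutanone: -28.4 kcal/mol, 41%; this step's own class, 408 steps: +1.1 kcal/mol, 54%. A next step of this step's class has 4 points to allow for around the class's median: eight of ten or more of its steps keep within that. The def2-SVP basis is too small for the bonds of oxidised sulfur. With the geometries unchanged, a better level, ωB97M-V/def2-TZVP, gives this step a barrier of 33.5 kcal/mol. For steps of this kind ωB97M-V/def2-TZVP puts the reaction energy about 13 kcal/mol higher than B3LYP-D3(BJ)/def2-SVP does, which would make it about +11 kcal/mol for this step. In electronic energy the step is therefore uphill, not downhill. At ωB97M-V/def2-TZVP the median reaction energy for this step's class would be about +14 kcal/mol in place of +1.1 kcal/mol.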